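`C[C@@:4]1(c2cccc(F)c2)[CH:3]=[CH:1][O:5]1>>C/[C:4](c1cccc(F)c1)=[CH:3]/[CH:1]=[O:5]`

`C[C@@:4]1(C(F)F)[CH:3]=[CH:1][O:5]1>>C/[C:4](C(F)F)=[CH:3]/[CH:1]=[O:5]`

Each of the two reactions drawn here, read from left to right, is a four-electron ring opening of a 2H-oxete.

The single change between the two structures is the group on C4: the 3-fluorophenyl member carries a 3-fluorophenyl group there, and the difluoromethyl member carries a difluoromethyl group. That group is bonded directly to C4, an atom of the bond that breaks. In the 3-fluorophenyl member, the fluorine stands on the benzene ring with one ring carbon between it and the carbon bonded to C4. In the difluoromethyl member, both fluorines stand on the carbon bonded to C4. The rest of the two reactants is alike. Each is a four-membered ring of three carbons and one oxygen. C4 also bears a methyl group, C1 and C3 each bear one hydrogen, and O5 links C1 to C4. In both reactions, O5-C4 breaks and the ring opens. No bond forms between atoms that were apart. O5-C1 rises to a double bond, C3-C4 rises to a double bond, and C1-C3 drops to a single bond. Each product is an open-chain unsaturated aldehyde, with C1 and O5 as its aldehyde group. C4 keeps its methyl group and the group that differs.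

The geometries come from the gas phase for both media; the kind of energy and the level stay the same throughout: electronic energy, at B3LYP-D3(BJ)/def2-SVP; the zero of both barriers is the reactant at its lowest located minimum; at 1.0 kcal/mol or less a gap counts as too close to call.

The 3-fluorophenyl member comes to a barrier of 21.9 kcal/mol in the gas phase, the difluoromethyl member to one of 24.8 kcal/mol, a gap of 2.9 kcal/mol with the 3-fluorophenyl member as the lower.

In a conductor-like polarizable continuum model of acetonitrile the barrier is 19.7 kcal/mol for the 3-fluorophenyl member and 23.4 kcal/mol for the difluoromethyl member, a gap of 3.7 kcal/mol with the 3-fluorophenyl member as the lower.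

From the gas phase to the conductor-like model of acetonitrile the 3-fluorophenyl member's barrier moves by -2.2 kcal/mol and the difluoromethyl member's by -1.4 kcal/mol; with its sign, as the difluoromethyl member's barrier less the 3-fluorophenyl member's, the gap reads +2.9 kcal/mol and then +3.7 kcal/mol: a move of 0.8 kcal/mol.

Across 368 counted pairs of 264 reactions in this class, 1.8 kcal/mol is the median size of a barrier's move and 0.4 kcal/mol that of a gap's; eight of ten gaps move by 0.9 kcal/mol or less; the order that is called in the gas phase, in 296 pairs, stands in the conductor-like model of acetonitrile in 287, is turned round in none and is too close to call in 9; this pair is among those counted.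

For a further pair of this class, the gap in the gas phase carries over to the conductor-like model of acetonitrile as it is, within 0.9 kcal/mol in eight cases of ten; the barriers themselves move at least twice as far: 1.8 kcal/mol in the median against 0.4 kcal/mol; what is counted is how the change of medium carries through a pair, not the error of the continuum model.

This pair's gap moves by 0.8 kcal/mol, within the 0.9 kcal/mol that eight of ten keep; the pair's order holds: the 3-fluorophenyl member has the lower barrier in the gas phase and in the conductor-like model of acetonitrile.

How often such an estimate holds was counted on some computed cases of the class; for further cases it may hold less often.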